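`C[c:9]1[n:6][n:7][n:4](-c2cccc(-c3ccc(Br)cc3)c2)[n:3]1`

Take the two bonds C9-N6 and N4-N7 in this reaction, and ask what has to become of them: `C[c:9]1[n:6][n:7][n:4](-c2cccc(-c3ccc(Br)cc3)c2)[n:3]1>>C[C:9]#[N+:3][N-:4]c1cccc(-c2ccc(Br)cc2)c1.[N:6]#[N:7]`.

The step drawn here, read from left to right, is a loss of dinitrogen from a 2,5-disubstituted tetrazole to a nitrile imine.

What is the reactant? You have a ring of five atoms, four nitrogens and one carbon. Walk round it and you meet C9 bonded to N6, N6 to N7, N7 to N4, N4 to N3, and N3 back to C9. Which ring atoms carry something outside the ring? Two of them. C9 bears a methyl group. N4 bears a phenyl ring, and that phenyl ring carries, meta to N4, a second phenyl ring with a bromine para to the link between the two. N3, N6 and N7 bear nothing beyond their ring bonds. Where does that leave the two substituted atoms? C9 and N4 are separated by N3 on one side of the ring and by the pair N6 and N7 on the other.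

Now the changes. C9-N6 breaks, N4-N7 breaks, and no bond forms between atoms that were apart. With those two bonds gone the ring is open, and the pair N6 and N7 is joined to nothing but itself: that is the second product, dinitrogen, with N7-N6 drawn as a triple bond. What is left? An open chain, the nitrile imine. Its new feature is C9-N3, drawn as a triple bond. C9 now bears the methyl group and that triple bond. N3 carries a formal positive charge and remains bonded to N4. N4 carries a formal negative charge and keeps its substituted phenyl ring.

B3LYP-D3(BJ)/def2-SVP for energies, geometries and harmonic frequencies alike, an ideal gas at 298.15 K and 1 atm; in this class one molecule passes through the saddle point, and barriers count from the reactant at its lowest located minimum. The Gibbs free energy of activation is the electronic barrier plus the changes in zero-point energy and thermal enthalpy, plus the entropy term, which is minus the temperature times the change in entropy. This reaction's barrier: 39.0 kcal/mol in electronic energy, 34.9 kcal/mol in free energy; the correction is -4.1 kcal/mol. One molecule keeps its translation and nearly all its rotation: the entropy term alone comes to -1.1 kcal/mol. 197 reactions of the class are counted: their median correction is -4.7 kcal/mol, and four of five run from -5.0 kcal/mol to -4.1 kcal/mol; here it lies at the upper end of that range. Taking 4.7 kcal/mol off the electronic barrier of each of these reactions gave the one in free energy to within 0.6 kcal/mol in at least four cases in five: the margin to keep. What the median correction gives here, 34.3 kcal/mol, misses the computed 34.9 kcal/mol by 0.6 kcal/mol: inside the margin.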